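Note to self, read the drawing before anything else: `c1ccc(-[n:6]2[n:1][n:2][c:8](-c3ccccn3)[n:5]2)cc1>>c1ccc([N-:6][N+:5]#[C:8]c2ccccn2)cc1.[N:1]#[N:2]`. In the reactant a phenyl ring sits on N6 and a pyridine ring sits on C8, joined through the carbon next to the pyridine nitrogen. The step drawn here, read from left to right, is a loss of dinitrogen from a 2,5-disubstituted tetrazole to a nitrile imine.

The ring that carries both groups is the tetrazole: five-membered, with four nitrogens and one carbon. Going round it, the atoms run N6, N1, N2, C8, N5 and back to N6. So N5 is the ring atom between the two substituted atoms, and it carries no group of its own. N1 and N2 are the adjacent pair on the other side of the ring, and they are bare too: no substituent, no hydrogen. N6 has three neighbours, namely N1, N5 and a phenyl carbon. C8 also has three, namely N2, N5 and a pyridine carbon.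

Two bonds break: C8-N2 and N6-N1. These are the two ring bonds that tie the pair N1 and N2 to the rest of the molecule, so the ring opens and that pair leaves as dinitrogen, drawn with a triple bond between N1 and N2. No bond forms between atoms that were apart in the reactant. The other product is an open chain with N5 between N6 and C8. C8-N5 is drawn there as a triple bond, N5 bears a formal positive charge and N6 a formal negative charge. N6 keeps its phenyl ring and C8 its pyridine ring, and both rings are drawn unchanged.

Gas phase, electronic energies, barriers from the reactant at its lowest located minimum; the geometries come from B3LYP-D3(BJ)/def2-SVP. Between B3LYP/def2-SVP and B3LYP-D3(BJ)/def2-SVP this step's barrier moves by +0.1 kcal/mol: from 38.2 kcal/mol to 38.3 kcal/mol. Over 125 steps of the class, computed alike, that change has a median of 0.0 kcal/mol; its middle eight tenths run from -0.5 kcal/mol to +0.2 kcal/mol: this step lies inside that span. The class's median move, 0.0 kcal/mol, is small: what counts on a next step of this class computed alike is the allowance: the barrier at B3LYP/def2-SVP with the median added came within 0.5 kcal/mol of the barrier at B3LYP-D3(BJ)/def2-SVP in eight of ten or more of these steps. For this step too the sum came within the allowance: 38.2 kcal/mol, 0.1 kcal/mol from its barrier at B3LYP-D3(BJ)/def2-SVP.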